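Bonds to make and break in `N#C[C:7]([O:9][CH2:2][CH:1]=[CH2:8])=[S:5]>>N#C[C:7](=[O:9])[S:5][CH2:8][CH:1]=[CH2:2]`: S5-C8 has to form, O9-C2 has to break. The step drawn here, read from left to right, is a concerted [3,3] rearrangement of an O-allylic thiono compound to the S-allylic thiolo compound. The reactant `[CH2:8]=[CH:1][CH2:2][O:9][C:7](=[S:5])C#N` is built around C7, which carries a cyano group, a double bond to S5 and a single bond to O9. O9 bears the allyl chain: C2 is the methylene bound to O9, C1 the methine next to it, and C8 the terminal methylene, joined to C1 by the double bond. The product `[CH2:2]=[CH:1][CH2:8][S:5][C:7](=[O:9])C#N` carries the chain on sulfur through the new S5-C8 bond. C7-O9 rises to a double bond and S5-C7 drops to a single bond. In the chain, C2-C1 rises to a double bond and C1-C8 drops to a single bond, leaving C2 as the terminal methylene. At the saddle point the reacting atoms form a ring of six atoms, in the chair form. Counted from the reactant at its lowest located minimum: electronic energies, gas phase, geometries from B3LYP-D3(BJ)/def2-SVP throughout. The barrier of this step: 28.9 kcal/mol at B3LYP/def2-SVP; 25.9 kcal/mol at B3LYP-D3(BJ)/def2-SVP; the move, -3.0 kcal/mol. Of its class 201 steps are computed alike: for them that move has a median of -2.2 kcal/mol, and eight of ten lie between -3.5 kcal/mol and -1.0 kcal/mol: this step lies inside that span. The barrier at B3LYP-D3(BJ)/def2-SVP of a next step computed alike is estimated by its barrier at B3LYP/def2-SVP with the class's median added, give or take 1.3 kcal/mol: eight of ten or more of the counted steps lay inside. This step's own barriers, 28.9 kcal/mol at B3LYP/def2-SVP and 25.9 kcal/mol at B3LYP-D3(BJ)/def2-SVP, differ by 3.0 kcal/mol; adding the median gives 26.7 kcal/mol and leaves 0.8 kcal/mol: within the allowance. This step is itself among the 201 steps counted.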